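A: The forecaster thought the seven-membered ring would sit twisted in the reactant.

B: Put the drawing down before we go on.

A: The step as drawn is `O=[S:6]1(=O)[CH2:3][CH:7]=[CH:2][CH:5]=[C:10](Br)[CH2:8]1>>O=[S:6]=O.Br[C:10](/[CH:5]=[CH:2]\[CH:7]=[CH2:3])=[CH2:8]`.

B: Read the left side for me, atom by atom.

A: Sulfur S6 carries two oxygens and sits in a ring of seven atoms. Its two neighbours in the ring are the methylene carbons C3 and C8. From C3 the ring runs through C7, C2, C5 and C10 and back to C8. The ring holds two double bonds, one between C7 and C2 and one between C5 and C10. Bromine sits on C10, right beside C8.

B: And the right side?

A: Sulfur dioxide, `O=S=O`, and the open chain `C=C/C=C\C(=C)Br`.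

B: What do we call this step?

A: The step drawn here, read from left to right, is a cheletropic loss of sulfur dioxide from a 2,7-dihydrothiepine 1,1-dioxide to a hexa-1,3,5-triene whose middle double bond is cis along the chain.

B: Which bonds change on the drawing?

A: C3-S6 breaks and C8-S6 breaks. C3-C7 rises to a double bond, C2-C5 rises to a double bond and C10-C8 rises to a double bond. C7-C2 drops to a single bond and C5-C10 drops to a single bond. The two methylene ends of the ring become the terminal carbons of the chain.

B: What did the forecaster make of the height of the climb?

A: The forecaster expected the ring to give up sulfur dioxide readily because the reactant would be twisted. It reasoned that the product would gain full conjugation along the triene. It argued that free sulfur dioxide would bring great stability of its own. The forecaster guessed a figure for the barrier from these points.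

B: Does the bromine make the two carbon ends differ?

A: The forecaster reasoned that bromine on C10 would stabilise developing radical or allylic character at the neighbouring carbon C8, but was probably mistaken, since C10 is the middle carbon of that allyl unit, where bromine can do little to help. It expected C8-S6 to be further on its way to breaking than C3-S6. It concluded that C8-S6 would be the longer of the two bonds at the transition state.

B: And the look of the transition state as a whole?

A: The forecaster pictured the two bonds partway broken, and it concluded that the transition state would be central.

B: Now the calculation. How high is the climb?

A: What follows is electronic energy at ωB97M-V/def2-TZVP on geometries from B3LYP-D3(BJ)/def2-SVP in the gas phase wherever nothing else is named, with each barrier counted from the reactant at its lowest located minimum. Keeping the structures of the saddle point and of the minima on both sides as B3LYP-D3(BJ)/def2-SVP gave them, the barrier in electronic energy above the reactant at its lowest located minimum in the gas phase is 19.6 kcal/mol at B3LYP-D3(BJ)/def2-SVP, 24.5 kcal/mol at B3LYP-D3(BJ)/def2-TZVP, 33.5 kcal/mol at M06-2X/def2-TZVP, 27.9 kcal/mol at PBE0-D3(BJ)/def2-SVP and 36.2 kcal/mol at ωB97M-V/def2-TZVP. The blind forecast of 24.0 kcal/mol for the barrier in electronic energy above the reactant at its lowest located minimum at ωB97M-V/def2-TZVP//B3LYP-D3(BJ)/def2-SVP in the gas phase lies 12.2 kcal/mol under the calculated value.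

B: What about the far side of the step?

A: The overall step carries a 20.2 kcal/mol reaction energy in electronic energy between the separate, relaxed molecules of the two sides at ωB97M-V/def2-TZVP//B3LYP-D3(BJ)/def2-SVP in the gas phase.

B: Does a continuum medium move the barrier?

A: Going from the gas phase to the SMD (solvation model based on density) continuum model of acetonitrile at B3LYP-D3(BJ)/def2-SVP, in electronic energy, raises the barrier, counted from the reactant at its lowest located minimum, by 1.1 kcal/mol. Going from the gas phase to the SMD (solvation model based on density) continuum model of toluene at B3LYP-D3(BJ)/def2-SVP, in electronic energy, moves the barrier, counted from the reactant at its lowest located minimum, by 0.5 kcal/mol, which counts as about the same.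

B: On to the geometry. Where do the two ring bonds start?

A: The path opens with C3-S6 measuring 1.85 Å at the reactant end of the path and C8-S6 measuring 1.85 Å.

B: And at the saddle point, taking C3-S6 alone?

A: The optimised structure has C3-S6 measuring 2.51 Å at the transition state. The forecast of 2.45 Å for C3-S6 is 0.06 Å shorter than the calculated value and counts as a hit.

B: Then the bond to the carbon beside the bromine-bearing one.

A: Here the structure shows C8-S6 measuring 2.21 Å. The forecast of 2.60 Å for C8-S6 is 0.39 Å longer than the calculated value. The forecast that C8-S6 would be the longer of the two bonds does not hold.

B: What do the electrons say about these two bonds?

A: By bond order is meant the Wiberg bond order in the IAO basis, by charge the IAO charge, at B3LYP-D3(BJ)/def2-SVP. The saddle point carries a C3-S6 bond order of 0.20 at the transition state and a C8-S6 bond order of 0.36. At the transition state, C3-S6 is further along than C8-S6. The forecast that C8-S6 would be further on its way to breaking does not hold.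

B: And the carbon chain?

A: The three bonds headed for double bonds stand at a C3-C7 bond order of 1.58 at the transition state, a C2-C5 bond order of 1.52 and a C10-C8 bond order of 1.42. The two headed for single bonds stand at a C7-C2 bond order of 1.30 and a C5-C10 bond order of 1.32.

B: What of the sulfur itself?

A: The calculation has S6 with a charge of 1.91 e at the reactant end of the path and then S6 with a charge of 1.48 e at the transition state.

B: Is there an intermediate anywhere on the way?

A: The path has a single stage. The two ring bonds show a synchronicity of 0.84 at the transition state.

B: Where then does the transition state stand between the two ends?

A: C3-S6 stands at 73% of its change in bond order at the transition state, and C8-S6 stands at 53% of its change in bond order. On average the two breaking bonds stand at 63% of their change in bond order. The blind forecast that the transition state would be central does not hold: the transition state is late.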